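To the forecaster, the two structures suggested a ring-forming addition in which both new carbon-carbon bonds would close across one saddle point. The reactants are `Br[c:7]1[cH:4][cH:3]o[cH:6]1` and `[CH2:9]=[C:1](Br)C(=O)OC`, and the product is the oxygen-bridged bicycle `COC(=O)[C@@:1]1(Br)[CH2:9][C@H:3]2[CH:4]=[C:7](Br)[C@@H:6]1O2`. As drawn, C3-C9 forms and C6-C1 forms. C9 is the methylene end of the alkene, while C1 carries both a bromine and the ester group. The ring bromine stands on C7, next to C6.

The forecaster reasoned that the oxygen-containing ring would give up its cyclic stabilisation as the reaction proceeds, and it expected the barrier to stand above that of an open-chain diene for this reason. The forecaster thought that the ester group would pull electron density out of the double bond and ease the addition, while the bromine on the same carbon was expected to take back part of that gain. On the bond lengths, the forecaster argued that the exposed methylene end would carry the larger share of the accepting orbital, so that its bond to the ring should be the shorter of the two. The doubly substituted carbon was thought to be less ready to bond, so its bond should be clearly the longer one. The forecaster judged that the bonds would be only partly made and that the ring would have begun to leave planarity without finishing, and it expected a central transition state on this ground. For the free energy, the forecaster assumed an intrinsic electronic barrier of moderate height, to which the cost of bringing two molecules together should be added.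

Before the computed results, the names need fixing: partner A is `Br[c:7]1[cH:4][cH:3]o[cH:6]1`, which bears C3, C4, C6 and C7, and partner B is `[CH2:9]=[C:1](Br)C(=O)OC`, which bears C1 and C9. The reacting atoms form a ring of six atoms at the saddle point, in the endo arrangement, with the ester carbonyl group s-cis to the reacting double bond beside it, and the optimised structure has a single imaginary frequency of 467i cm-1. At the methylene end it shows a C3-C9 distance of 1.91 Å at the transition state. The forecast of 2.10 Å for C3-C9 was 0.19 Å too long. At the substituted end the calculation finds a C6-C1 distance of 2.45 Å. For this second contact, the forecast of 2.52 Å for C6-C1 was 0.07 Å too long, which counts as a hit.

How far has each bond come at that geometry? One convention comes in here: bond orders are Wiberg bond orders in the IAO basis and charges are IAO charges, at B3LYP-D3(BJ)/def2-SVP. By this measure C3-C9 has made 58% of its change in bond order at the transition state, and C6-C1 has made 28% of its change in bond order. Across the pair, on average the two forming bonds stand at 43% of their change in bond order. Regarding the place of the saddle point along the path, the blind forecast that the transition state would be central holds: this is a central transition state.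

The energies need their convention as well: barriers are counted from the separated molecules; unless something else is named they are given in free energy (harmonic, 1 M), in the gas phase, at ωB97M-V/def2-TZVP//B3LYP-D3(BJ)/def2-SVP. A split of the electronic barrier into its parts is available, and the 19.6 kcal/mol of electronic energy to distort partner A, the 14.4 kcal/mol of electronic energy to distort partner B and the electronic interaction energy of -21.5 kcal/mol between them add up to the barrier of 12.5 kcal/mol in electronic energy above the separated molecules at B3LYP-D3(BJ)/def2-SVP in the gas phase. For the reaction as a whole the calculation yields a reaction energy in free energy (harmonic, 1 M) between the separate, relaxed molecules of the two sides at ωB97M-V/def2-TZVP//B3LYP-D3(BJ)/def2-SVP in the gas phase that comes to -2.2 kcal/mol. The climb itself comes out as a barrier in free energy (harmonic, 1 M) above the separated molecules at ωB97M-V/def2-TZVP//B3LYP-D3(BJ)/def2-SVP in the gas phase that comes to 30.1 kcal/mol. On this last item, the blind forecast of 31.0 kcal/mol for the barrier in free energy (harmonic, 1 M) above the separated molecules at ωB97M-V/def2-TZVP//B3LYP-D3(BJ)/def2-SVP in the gas phase was 0.9 kcal/mol too high, which counts as a hit.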